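`COc1cccc(-c2ccc[c:8]([C:7](=O)[N:3]=[N+:4]=[N-:2])c2)c1`

Which groups sit at the reacting atoms? C8 is a carbon of a benzene ring, and it bears the carbonyl carbon C7. Besides C8, C7 holds a doubly bonded oxygen and an azide chain, attached through N3, with N4 and then N2 beyond it. The reaction as drawn is `COc1cccc(-c2ccc[c:8]([C:7](=O)[N:3]=[N+:4]=[N-:2])c2)c1>>COc1cccc(-c2ccc[c:8]([N:3]=[C:7]=O)c2)c1.[N:4]#[N:2]`.

The step drawn here, read from left to right, is a Curtius rearrangement.

What is the starting molecule? `COc1cccc(-c2ccc[c:8]([C:7](=O)[N:3]=[N+:4]=[N-:2])c2)c1` is an acyl azide on a biaryl frame, two benzene rings joined by a single bond. On the ring that holds C8, this link stands meta to C8. The second ring carries a methoxy group meta to the same link, and none of its atoms bears a label. In the azide chain, N4 has the formal positive charge and N2 the formal negative charge.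

Which bonds are lost? Two break: C8-C7, which joins the ring to the carbonyl carbon, and N3-N4, which holds the last two nitrogens of the chain on N3.

Which bond is new, and which change their order? One bond forms in the same step: C8-N3. C7-N3, a single bond in the azide, rises to a double bond. N4-N2, drawn double in the azide, is triple as drawn on the product side.

What comes out? `COc1cccc(-c2ccc[c:8]([N:3]=[C:7]=O)c2)c1` is an aryl isocyanate, whose ring carbon C8 now bears nitrogen in place of carbon, and C7 now stands between N3 and its oxygen. The second product, `N#N`, is molecular nitrogen.

Both barriers are electronic energies in the gas phase, counted from the reactant at its lowest located minimum, on geometries from B3LYP-D3(BJ)/def2-SVP.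

36.2 kcal/mol at M06-2X/def2-TZVP, 32.0 kcal/mol at ωB97M-V/def2-TZVP: this step's barrier moves by -4.2 kcal/mol between the two. Among the 203 steps of its class computed alike the median move is -3.8 kcal/mol; between -4.3 kcal/mol and -3.4 kcal/mol lie eight of ten: this step lies inside that span. The barrier at M06-2X/def2-TZVP with the class's median added came within 0.5 kcal/mol of the barrier at ωB97M-V/def2-TZVP in eight of ten or more of these steps: allow for as much on a next step of the class. On this step itself 36.2 kcal/mol with the median added gives 32.4 kcal/mol, 0.4 kcal/mol from the 32.0 kcal/mol at ωB97M-V/def2-TZVP: within that allowance.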